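`CC(C)/[CH:7]=[S+:6]/[O-:3].C/[CH:5]=[CH:4]\C(F)(F)F>>CC(C)[C@@H:7]1[S:6][O:3][C@@H:5](C)[C@H:4]1C(F)(F)F`

`CC(C)/[CH:7]=[S+:6]/[O-:3].C/[CH:5]=[CH:4]\c1ccco1>>CC(C)[C@H:7]1[S:6][O:3][C@H:5](C)[C@@H:4]1c1ccco1`

The pair shown is made of two reactions of a single class: from left to right as drawn, a 1,3-dipolar cycloaddition of a sulfine (a thiocarbonyl oxide) to an alkene each time.

The group on C4 is the single change: the trifluoromethyl member carries a trifluoromethyl group there, the 2-furyl member a 2-furyl group. The left-hand side of each reaction holds two separate molecules. One is the same sulfine in both, with an isopropyl group on C7, a C7-S6 double bond, and O3 on S6, where S6 bears a formal positive charge and O3 a formal negative one. The other is an alkene with a C4-C5 double bond and a methyl group on C5. The right-hand side holds one molecule, a neutral five-membered ring running C7, S6, O3, C5, C4 and back to C7. Two bonds form, C7-C4 and O3-C5. C7-S6 drops to a single bond, C4-C5 drops to a single bond, and the two formal charges are gone. On the left-hand side the changed group stands on C4, an atom whose bonds change, at one end of the alkene double bond. On the right-hand side it stands on the same atom, now a ring carbon that carries the new bond to C7 and lies next to C5 and C7.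

Gas phase and electronic energy are common to the four reaction energies; reactants and products keep the structures optimised at B3LYP-D3(BJ)/def2-SVP, at whichever level their energy is computed; both reaction energies are defined alike: the difference between the separate, relaxed molecules of the two sides, with the left-hand side subtracted; lower means further towards the negative; at 1.0 kcal/mol or less apart, two reaction energies are too close to call.

For the reaction energy at B3LYP-D3(BJ)/def2-SVP the calculation returns -48.2 kcal/mol for the trifluoromethyl member and -41.7 kcal/mol for the 2-furyl member; the difference comes to 6.5 kcal/mol, and the lower value belongs to the trifluoromethyl member.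

At ωB97M-V/def2-TZVP the reaction energy of the trifluoromethyl member is -38.2 kcal/mol and that of the 2-furyl member -35.6 kcal/mol: a difference of 2.6 kcal/mol, and the trifluoromethyl member lies lower.

The 2-furyl member's reaction energy less the trifluoromethyl member's equals the energy of an exchange on paper, in which the 2-furyl member's reaction runs forwards and the trifluoromethyl member's backwards.

Putting ωB97M-V/def2-TZVP in place of B3LYP-D3(BJ)/def2-SVP shifts the trifluoromethyl member's reaction energy by +10.0 kcal/mol and the 2-furyl member's by +6.1 kcal/mol: the difference goes from +6.5 kcal/mol to +2.6 kcal/mol, a change of 3.9 kcal/mol.

In this class, where 480 pairs of 376 reactions are counted, the median sizes are 8.2 kcal/mol for the shift of a reaction energy and 0.8 kcal/mol for the change of a difference; in eight pairs out of ten the change stays at 1.7 kcal/mol or less; 374 pairs can be ranked at B3LYP-D3(BJ)/def2-SVP, and at ωB97M-V/def2-TZVP the ranking is unchanged in 318, reversed in 3 and lost, as too close, in 53; this pair was itself counted.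

In the case of one more pair from this class, carry the difference at B3LYP-D3(BJ)/def2-SVP over unchanged; eight times out of ten the difference at ωB97M-V/def2-TZVP lies within 1.7 kcal/mol of that; of the 374 ranked pairs the ranking survives in 318; one reaction energy alone shifts by 8.2 kcal/mol in the median, at least double the 0.8 kcal/mol of a difference; whether either level is right in itself, these counts do not say.

This pair: a change of 3.9 kcal/mol in the difference, outside the 1.7 kcal/mol that covers eight pairs in ten; at B3LYP-D3(BJ)/def2-SVP as at ωB97M-V/def2-TZVP, the lower reaction energy belongs to the trifluoromethyl member.

How often such an estimate holds was counted on some computed cases of the class; for further cases it may hold less often.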